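I read the drawing first: `c1cncc(C[C:1](Cc2cccnc2)=[O+:8][O-:2])c1>>c1cncc(C[C:1]2(Cc3cccnc3)[O:2][O:8]2)c1`. C1 carries two methylene groups, and each of them leads to a pyridine ring. C1 also holds a double bond to O8. O8 bears a positive charge and is bonded to O2, which bears a negative one. The right side has no formal charges. It holds a three-membered ring. The new bond is C1-O2. C1-O8 drops to a single bond. The step drawn here, read from left to right, is a closure of a carbonyl oxide to a dioxirane.

The forecaster reasoned that closure needs O2 to swing onto C1 and the pi bond to break. A barrier should stand in the way of closure. The forecaster thought the two arms would act as ordinary alkyl groups. It reasoned that they would stabilize the reactant and raise the barrier slightly. It argued that a new carbon-oxygen sigma bond should replace a weak pi interaction. It expected the closure to be clearly downhill. It thought the alkyl stabilization of the reactant would keep the energy release from being larger.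

Now I need an energy. What follows is electronic energy at ωB97M-V/def2-TZVP on geometries from B3LYP-D3(BJ)/def2-SVP in the gas phase wherever nothing else is named, with each barrier counted from the reactant at its lowest located minimum. The calculation puts the climb to the saddle point at a barrier of 20.1 kcal/mol in electronic energy above the reactant at its lowest located minimum at ωB97M-V/def2-TZVP//B3LYP-D3(BJ)/def2-SVP in the gas phase. The blind forecast of 19.0 kcal/mol for the barrier in electronic energy above the reactant at its lowest located minimum at ωB97M-V/def2-TZVP//B3LYP-D3(BJ)/def2-SVP in the gas phase was 1.1 kcal/mol too low, which counts as a hit.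

I go through the kinds of energy one by one. Zero-point energy comes in, and I write down a barrier of 18.6 kcal/mol in electronic energy with zero-point energy above the reactant at its lowest located minimum at ωB97M-V/def2-TZVP//B3LYP-D3(BJ)/def2-SVP in the gas phase. For enthalpy I get a barrier of 18.5 kcal/mol in enthalpy above the reactant at its lowest located minimum at ωB97M-V/def2-TZVP//B3LYP-D3(BJ)/def2-SVP in the gas phase. Free energy comes next, with a barrier of 18.4 kcal/mol in free energy (harmonic, 1 atm) above the reactant at its lowest located minimum at ωB97M-V/def2-TZVP//B3LYP-D3(BJ)/def2-SVP in the gas phase. The treatment of low modes after Grimme gives each vibration an entropy between that of a harmonic oscillator and that of a free rotor, closer to the rotor the softer the vibration, and it leaves zero-point energy and enthalpy harmonic. That treatment brings me to a barrier of 18.5 kcal/mol in free energy (low modes after Grimme, 1 atm) above the reactant at its lowest located minimum at ωB97M-V/def2-TZVP//B3LYP-D3(BJ)/def2-SVP in the gas phase. I change the standard state now, and the harmonic treatment stands at a barrier of 18.4 kcal/mol in free energy (harmonic, 1 M) above the reactant at its lowest located minimum at ωB97M-V/def2-TZVP//B3LYP-D3(BJ)/def2-SVP in the gas phase. The low-mode treatment stands at a barrier of 18.5 kcal/mol in free energy (low modes after Grimme, 1 M) above the reactant at its lowest located minimum at ωB97M-V/def2-TZVP//B3LYP-D3(BJ)/def2-SVP in the gas phase.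

I keep the geometries and change only the level. With the saddle point and the minima on both sides kept as optimised at B3LYP-D3(BJ)/def2-SVP, the barrier in electronic energy above the reactant at its lowest located minimum in the gas phase comes to 23.2 kcal/mol at B3LYP-D3(BJ)/def2-SVP, 23.4 kcal/mol at M06-2X/6-31G(d), 24.0 kcal/mol at ωB97X-D/def2-SVP, 22.1 kcal/mol at ωB97X-D/def2-TZVP and 20.1 kcal/mol at ωB97M-V/def2-TZVP. I compare each level with the geometry's own, one at a time. Going from B3LYP-D3(BJ)/def2-SVP to M06-2X/6-31G(d)//B3LYP-D3(BJ)/def2-SVP, in electronic energy in the gas phase, moves the barrier, counted from the reactant at its lowest located minimum, by 0.2 kcal/mol, which counts as about the same. Next, going from B3LYP-D3(BJ)/def2-SVP to ωB97X-D/def2-SVP//B3LYP-D3(BJ)/def2-SVP, in electronic energy in the gas phase, moves the barrier, counted from the reactant at its lowest located minimum, by 0.8 kcal/mol, which counts as about the same. Then going from B3LYP-D3(BJ)/def2-SVP to ωB97X-D/def2-TZVP//B3LYP-D3(BJ)/def2-SVP, in electronic energy in the gas phase, lowers the barrier, counted from the reactant at its lowest located minimum, by 1.1 kcal/mol.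

Solvent shifts come at the end. One continuum medium comes in two models. Going from the gas phase to a conductor-like polarizable continuum model of acetonitrile at B3LYP-D3(BJ)/def2-SVP, in electronic energy, moves the barrier, counted from the reactant at its lowest located minimum, by 0.1 kcal/mol, which counts as about the same. Beside it, going from the gas phase to the SMD (solvation model based on density) continuum model of acetonitrile at B3LYP-D3(BJ)/def2-SVP, in electronic energy, moves the barrier, counted from the reactant at its lowest located minimum, by 0.1 kcal/mol, which counts as about the same. The other medium also comes in two models. Going from the gas phase to a conductor-like polarizable continuum model of toluene at B3LYP-D3(BJ)/def2-SVP, in electronic energy, moves the barrier, counted from the reactant at its lowest located minimum, by 0.0 kcal/mol, which counts as about the same. Beside it, going from the gas phase to the SMD (solvation model based on density) continuum model of toluene at B3LYP-D3(BJ)/def2-SVP, in electronic energy, moves the barrier, counted from the reactant at its lowest located minimum, by 0.1 kcal/mol, which counts as about the same.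

Now I look at where the step leads. The step has a -23.3 kcal/mol reaction energy in electronic energy between the minima at the two ends of the path at ωB97M-V/def2-TZVP//B3LYP-D3(BJ)/def2-SVP in the gas phase. I also note a -23.3 kcal/mol reaction energy in electronic energy between the separate, relaxed molecules of the two sides at ωB97M-V/def2-TZVP//B3LYP-D3(BJ)/def2-SVP in the gas phase. I find a -18.2 kcal/mol reaction energy in electronic energy between the minima at the two ends of the path at B3LYP-D3(BJ)/def2-SVP in the gas phase. The blind forecast of -24.0 kcal/mol for the reaction energy in electronic energy between the separate, relaxed molecules of the two sides at ωB97M-V/def2-TZVP//B3LYP-D3(BJ)/def2-SVP in the gas phase was 0.7 kcal/mol too low, which counts as a hit.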